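`CCOC(=O)[C:4]1=[CH:3][S:7][C:6](C)(C)[CH:5]=[CH:8]1>>CCOC(=O)/[C:4]([CH:3]=[S:7])=[CH:8]/[CH:5]=[C:6](C)C`

`CC[C:4]1=[CH:3][S:7][C:6](C)(C)[CH:5]=[CH:8]1>>CC/[C:4]([CH:3]=[S:7])=[CH:8]/[CH:5]=[C:6](C)C`

Each of the two reactions drawn here, read from left to right, is a six-electron ring opening of a 2H-thiopyran, in which the bond from sulfur to the saturated ring carbon breaks, to an open-chain thiocarbonyl compound with a cis middle double bond.

Both the ethoxycarbonyl member and the ethyl member share one ring skeleton: a six-membered ring of five carbon atoms and one sulfur atom, with two methyl groups on the one saturated ring carbon. Read around the ring, the atoms run S7, C3, C4, C8, C5, C6; the saturated carbon is C6, and the ring double bonds are C4-C3 and C5-C8. The reacting atoms and their labels are the same in the two reactions. No bond forms between atoms that were unbonded. S7-C6 breaks. S7-C3 rises to a double bond, C8-C4 rises to a double bond, and C6-C5 rises to a double bond. C4-C3 drops to a single bond, and C5-C8 drops to a single bond. The one group that is changed sits on C4: an ethoxycarbonyl group, bound through its carbonyl carbon, in the ethoxycarbonyl member and an ethyl group in the ethyl member. C4 is neither end of the breaking bond; it is the neighbour of C3, which is bonded to S7. C4 is itself an end of C4-C3 and of C8-C4. Each product is an open chain running S7, C3, C4, C8, C5, C6, with a hydrogen on C3, the two methyl groups on C6 and its member's group on C4.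

The energies at both levels rest on the geometries optimised at B3LYP-D3(BJ)/def2-SVP; the zero of both barriers is the reactant at its lowest located minimum; the numbers compared are electronic energies in the gas phase; a gap is called only where it is larger than 1.0 kcal/mol. The ethoxycarbonyl member comes to a barrier of 29.9 kcal/mol at M06-2X/def2-TZVP, the ethyl member to one of 31.4 kcal/mol; the gap is 1.5 kcal/mol, and the lower barrier is the ethoxycarbonyl member's. For the ethoxycarbonyl member the barrier at ωB97M-V/def2-TZVP is 30.9 kcal/mol, for the ethyl member it is 32.9 kcal/mol: the ethoxycarbonyl member has the lower barrier, by 2.0 kcal/mol. Set against M06-2X/def2-TZVP, ωB97M-V/def2-TZVP moves the ethoxycarbonyl member's barrier by +1.0 kcal/mol and the ethyl member's by +1.5 kcal/mol; the gap, the ethyl member's barrier less the ethoxycarbonyl member's, goes from +1.5 kcal/mol to +2.0 kcal/mol: a move of 0.5 kcal/mol. With 263 pairs of 242 reactions of this class counted, 1.2 kcal/mol is the median size of a barrier's move and 0.2 kcal/mol that of a gap's; eight of ten gaps move by 0.4 kcal/mol or less; of the 154 pairs whose gap is called at M06-2X/def2-TZVP, the order at ωB97M-V/def2-TZVP is the same in 148, the reverse in none and too close to call in 6; this pair is among those counted. As for a further pair of this class, the gap at ωB97M-V/def2-TZVP is usually found within 0.4 kcal/mol of the gap at M06-2X/def2-TZVP; a barrier by itself moves by 1.2 kcal/mol in the median, at least twice as far as a gap (0.2 kcal/mol); how true either level is lies outside these numbers. The gap of this pair moves by 0.5 kcal/mol, which lies beyond the 0.4 kcal/mol that covers eight cases of ten; the ethoxycarbonyl member has the lower barrier at M06-2X/def2-TZVP and at ωB97M-V/def2-TZVP alike: the order holds.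

How often such an estimate holds was counted on some computed cases of the class; for further cases it may hold less often.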